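`CC[CH:3]=[N+:6]=[N-:5].C[C:4]([N+](=O)[O-])=[CH2:2]`

Two bonds have to be made here: C3-C4 forms and N5-C2 forms. No bond is cut outright. The partners are the diazo compound `CC[CH:3]=[N+:6]=[N-:5]` and the nitroalkene `C[C:4]([N+](=O)[O-])=[CH2:2]`, and what comes out is `CC[C@@H:3]1[N:6]=[N:5][CH2:2][C@:4]1(C)[N+](=O)[O-]`.

Reading the drawings is simple enough. In the diazo compound C3 carries the ethyl group and a hydrogen, and it is tied to N6, which in turn is tied to the terminal nitrogen N5. In the nitroalkene C4 carries the methyl group and the nitro group, while C2 is the plain methylene end. The substituted carbon of one partner joins the substituted carbon of the other, and the terminal nitrogen goes to the methylene end. C3-N6 drops to a single bond. C4-C2 drops to a single bond. The ring drawn in the product has five members, and it holds a nitrogen-nitrogen double bond. At the transition state the reacting atoms form a ring of five atoms as well.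

That leaves several things open for somebody who wants to picture the event. How high is the climb? Where on the path does the top sit? Do the bonds change in a single sweep, or is there a halt on the way? How far apart do the joining atoms stand near the start of the change, and near its end?

Two conventions come in at this point. For the energies, unless something else is named, an energy here is an electronic energy at B3LYP-D3(BJ)/def2-SVP in the gas phase, and a barrier is counted from the complex of the two partners. For the bonds, by bond order is meant the Wiberg bond order in the IAO basis, by charge the IAO charge.

Start at the reactant end and look at the two gaps that have to close, carbon to carbon and nitrogen to carbon. In the computed path, at 3% of the stretch of the path in which the bonds change the electronic energy at B3LYP-D3(BJ)/def2-SVP in the gas phase is 4.7 kcal/mol above the complex of the two partners, with C3-C4 at 2.73 Å (bond order 0.06), N5-C2 at 2.55 Å (0.09).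

The next thing to look for is the top of the hill. On its position, the transition state lies at 43% of the stretch of the path in which the bonds change. As a verdict on that spot, judged by how far the bond changes have come, the transition state is early. The calculation gives for the height a barrier in electronic energy above the complex of the two partners at B3LYP-D3(BJ)/def2-SVP in the gas phase that comes to 12.8 kcal/mol. Energies on the same geometries with the second method give a barrier in electronic energy above the complex of the two partners at ωB97M-V/def2-TZVP//B3LYP-D3(BJ)/def2-SVP in the gas phase that comes to 14.5 kcal/mol.

Then comes the question of a halt on the way. On that score, along the path the bonds change in one stage. Each new bond has its own marker on the path. For the carbon-carbon bond, C3-C4 reaches half of its change at 58% of the stretch of the path in which the bonds change. For the nitrogen-carbon bond, N5-C2 reaches half of its change at 53% of that stretch.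

What remains is the product end, where the same two distances and the energy are worth a look again. There, at 96% of the stretch of the path in which the bonds change the electronic energy at B3LYP-D3(BJ)/def2-SVP in the gas phase is 17.7 kcal/mol below the complex of the two partners, with C3-C4 at 1.74 Å (bond order 0.85), N5-C2 at 1.56 Å (0.94).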